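The step is drawn as `C(=O)(N(c1cc(C(F)(F)F)nc[c:4]1)C[CH:8]=[CH2:5])Nc1ccnc(c1)C(F)(F)F>>c1nc(C(F)(F)F)cc2N(C(=O)Nc3cc(C(F)(F)F)ncc3)C[CH:8][CH2:5][c:4]12`. C4 is a ring carbon of a pyridine ring and carries the radical. Its neighbour in the ring bears the urea nitrogen, and that nitrogen also bears the allyl group, whose terminal methylene is C5 and whose inner alkene carbon is C8. A trifluoromethyl group sits elsewhere on the same ring. The step is an attack of an aryl radical on an allyl group that closes a six-membered ring. One bond forms, C5-C4, and C5-C8 drops to a single bond. In the product the radical centre is C8, inside the new ring.

From the structures alone the forecaster reasoned that the aryl radical was very reactive and that the new bond would be much stronger than the lost pi bond. It concluded that the transition state should be early. The forecaster judged that the electron-poor ring gave the radical electrophilic character, and that this should keep the intrinsic barrier low. It reasoned that the short tether would align the alkene pi orbital poorly with the in-plane radical orbital. Twisting the urea group to bring the allyl arm near the ring plane should add a further cost. The forecaster concluded that these costs should lift the barrier above that of a typical addition. With an early transition state the forming bond should be long, though the ring constraint might tighten it slightly.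

The forming bond comes out with C5-C4 of length 2.33 Å in the transition state. The guess of 2.30 Å for C5-C4 was 0.03 Å too short. The alkene carbons show C5-C8 of length 1.32 Å at the start of the path, a C5-C8 distance of 1.34 Å at the transition state and a C5-C8 distance of 1.49 Å at the path's end. The new bond stands at a C5-C4 distance of 1.50 Å in the path's last minimum.

Energies are gas-phase electronic energy, counted from the minimum on the reactant side. Behind the energies and coordinates stands OrbMol v2, which is a neural network potential. This closure carries a barrier that comes to 4.5 kcal/mol. The blind guess of 8.0 kcal/mol for the barrier was 3.5 kcal/mol too high. The closed ring comes with a reaction energy of -40.9 kcal/mol between the two end minima. A single initial conformer lies behind the barrier. The potential stands in for ωB97M-V/def2-TZVPD.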